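Which bonds are made and broken in `COC(=O)[C@:2]12[C@@H](c3nccs3)C[C@H:3]([CH:6]=[CH:7]1)[O:8][C:5]2=O>>COC(=O)[C:2]1=[CH:7][CH:6]=[CH:3]C[C@@H]1c1nccs1.O=[C:5]=[O:8]`?

The two bonds that break are C2-C5 and C3-O8.

The step drawn here, read from left to right, is a retro-Diels-Alder loss of carbon dioxide from the bicyclic adduct of a 2-pyrone and an alkene.

Start on the left of the arrow. The reactant is a bicycle with C2 and C3 as its bridgehead carbons, joined by three bridges of two atoms each. One bridge is the double bond between C6 and C7, with one hydrogen on each of these carbons. The second is the lactone unit: O8 is bonded to C3 and to the carbonyl carbon C5, and C5 is bonded to C2. The third is a saturated two-carbon unit, made up of a methylene group on C3 and a ring carbon bonded to C2. That ring carbon carries one hydrogen and a thiazole ring, attached through the carbon between the nitrogen and the sulfur of the thiazole. C2 bears a methyl ester group as its fourth substituent, and C3 bears one hydrogen.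

On the right of the arrow stand two molecules. One is carbon dioxide, built from C5, O8 and the carbonyl oxygen on C5, and in it O8-C5 rises to a double bond. The other is a cyclohexadiene, a six-membered ring of C2, C7, C6, C3, the methylene carbon and the carbon with the thiazole ring. In this ring C2-C7 rises to a double bond and C6-C3 rises to a double bond, while C7-C6 drops to a single bond between them.

One set of geometries, optimised at B3LYP-D3(BJ)/def2-SVP, serves both levels; each reaction energy is taken between the separate, relaxed molecules of the two sides; all energies are electronic energies in the gas phase.

At B3LYP-D3(BJ)/def2-SVP this step's reaction energy is -11.3 kcal/mol; at ωB97M-V/def2-TZVP it is -9.8 kcal/mol; that is a shift of +1.5 kcal/mol.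

In this class, with 384 steps counted, the shift has its median at +1.5 kcal/mol; +0.7 kcal/mol to +2.7 kcal/mol holds eight of ten; among those counted, this step lies inside that span.

As to a further step of the class, add 1.5 kcal/mol to the value at B3LYP-D3(BJ)/def2-SVP, and the result estimates its reaction energy at ωB97M-V/def2-TZVP, with a margin of 1.2 kcal/mol, as far as that span reaches from the median; the margin is on the shift between the two levels alone, not on how accurate either level is.

On this step -11.3 kcal/mol plus 1.5 kcal/mol gives -9.8 kcal/mol, which is the value computed at ωB97M-V/def2-TZVP to the tenth.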